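`CC(=O)[c:7]1[n:9][n:5][cH:1][n:8][n:6]1.[CH:4]#[CH:3]`

The bonds to be made are C7-C4 and C1-C3, and no bond is drawn as breaking outright: `CC(=O)[c:7]1[n:9][n:5][cH:1][n:8][n:6]1.[CH:4]#[CH:3]>>CC(=O)[C@:7]12[N:9]=[N:5][C@H:1]([N:8]=[N:6]1)[CH:3]=[CH:4]2`.

The ring of `CC(=O)[c:7]1[n:9][n:5][cH:1][n:8][n:6]1` has six atoms, four of them nitrogen. The acetyl group stands on C7, and two nitrogens lie on each path through the ring from C7 to C1. In the product, C7-N9, C7-N6, N5-C1 and N8-C1 each drop to a single bond, while N9-N5 and N6-N8 each rise to a double bond. C4-C3 goes from triple to double in the drawing. As drawn, from left to right, this step is a Diels-Alder reaction of an azine with an alkyne.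

How high is the saddle point between these two ends, and how far does that height move with the kind of energy? For the numbers that come, unless something else is named, an energy here is an electronic energy at ωB97M-V/def2-TZVP on geometries from B3LYP-D3(BJ)/def2-SVP in the gas phase and a barrier is counted from the separated molecules. On that footing, the step has a barrier of 14.6 kcal/mol above the separated molecules, in electronic energy at ωB97M-V/def2-TZVP//B3LYP-D3(BJ)/def2-SVP in the gas phase.

Does the zero-point energy of the vibrations change the height? Going from electronic energy to electronic energy with zero-point energy at B3LYP-D3(BJ)/def2-SVP in the gas phase raises the barrier, counted from the separated molecules, by 1.2 kcal/mol. The step carries a barrier of 15.8 kcal/mol above the separated molecules, in electronic energy with zero-point energy at ωB97M-V/def2-TZVP//B3LYP-D3(BJ)/def2-SVP in the gas phase.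

What does enthalpy make of it? Here the calculation has a barrier of 14.6 kcal/mol above the separated molecules, in enthalpy at ωB97M-V/def2-TZVP//B3LYP-D3(BJ)/def2-SVP in the gas phase. Beside that value, going from electronic energy to enthalpy at B3LYP-D3(BJ)/def2-SVP in the gas phase moves the barrier, counted from the separated molecules, by 0.0 kcal/mol: the two values count as about the same.

And how high is the barrier in free energy? The saddle point now has a barrier of 26.0 kcal/mol above the separated molecules, in free energy (harmonic, 1 atm) at ωB97M-V/def2-TZVP//B3LYP-D3(BJ)/def2-SVP in the gas phase. Going from electronic energy to free energy (harmonic, 1 atm) at B3LYP-D3(BJ)/def2-SVP in the gas phase raises the barrier, counted from the separated molecules, by 11.4 kcal/mol.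

The soft vibrations are the next matter. In the treatment after Grimme, the entropy of each vibration lies between that of a harmonic oscillator and that of a free rotor, the softer vibrations lying closer to the rotor, while zero-point energy and enthalpy stay harmonic. Treated that way, the step has a barrier of 26.3 kcal/mol above the separated molecules, in free energy (low modes after Grimme, 1 atm) at ωB97M-V/def2-TZVP//B3LYP-D3(BJ)/def2-SVP in the gas phase. Going from electronic energy to free energy (low modes after Grimme, 1 atm) at B3LYP-D3(BJ)/def2-SVP in the gas phase raises the barrier, counted from the separated molecules, by 11.7 kcal/mol.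

What remains is the standard state. Harmonic free energy on the other standard state gives a barrier of 24.1 kcal/mol above the separated molecules, in free energy (harmonic, 1 M) at ωB97M-V/def2-TZVP//B3LYP-D3(BJ)/def2-SVP in the gas phase. The treatment of low modes on that same standard state gives a barrier of 24.4 kcal/mol above the separated molecules, in free energy (low modes after Grimme, 1 M) at ωB97M-V/def2-TZVP//B3LYP-D3(BJ)/def2-SVP in the gas phase.

Where does the step lead? It ends in the bridged product `CC(=O)[C@:7]12[CH:4]=[CH:3][C@H:1]([N:5]=[N:9]1)[N:8]=[N:6]2`, with C7-C4 and C1-C3 as new bonds.

The step has a reaction energy of -40.0 kcal/mol between the minima at the two ends of the path, in electronic energy at ωB97M-V/def2-TZVP//B3LYP-D3(BJ)/def2-SVP in the gas phase.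

The path shows a reaction energy of -39.8 kcal/mol between the minima at the two ends of the path, in electronic energy at B3LYP-D3(BJ)/def2-SVP in the gas phase.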